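`C[C:8]1(C)[O:2][CH:5]=[C:6]1c1ccco1>>C[C:8](C)=[C:6](c1ccco1)[CH:5]=[O:2]`

`COC(=O)c1ccc([C:6]2=[CH:5][O:2][C:8]2(C)C)cc1>>COC(=O)c1ccc([C:6]([CH:5]=[O:2])=[C:8](C)C)cc1`

Taken from left to right as drawn, the one reaction is a four-electron ring opening of a 2H-oxete and so is the other.

The 2-furyl member and the 4-(methoxycarbonyl)phenyl member have the same core on the left-hand side: a four-membered ring of one oxygen and three carbons. The ring oxygen O2 is joined to C5, which carries one hydrogen, and to C8, which carries two methyl groups; C5 is double-bonded to C6, and C6 is joined to C8. On the right-hand side of each reaction the four-membered ring is gone: the product is an open-chain aldehyde whose carbonyl carbon is joined to an alkene carbon, and the other carbon of that alkene bears the two methyl groups. O2-C8 breaks, O2-C5 rises to a double bond, C6-C8 rises to a double bond, and C5-C6 drops to a single bond. No pair of atoms is bonded on the right-hand side that was unbonded on the left-hand side. The one group that is changed stands on C6, an atom whose bonds change, on both sides of each reaction. In the 2-furyl member, C6 bears a furan ring through the ring carbon next to the furan oxygen. In the 4-(methoxycarbonyl)phenyl member, C6 bears a phenyl ring, and the ester group stands para to the ring carbon bonded to C6.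

The four reaction energies are electronic energies, computed at B3LYP-D3(BJ)/def2-SVP; for both members the reaction energy is taken between the reactant and the product, each at its lowest located minimum, right-hand side less left-hand side; reactants and products keep their gas-phase structures, and the solvent model is applied to these in a single-point calculation; reaction energies are ranked with their signs, the more negative being the lower, and not ranked at 1.0 kcal/mol or less apart. For the reaction energy in the gas phase the calculation returns -19.8 kcal/mol for the 2-furyl member and -18.2 kcal/mol for the 4-(methoxycarbonyl)phenyl member: the 2-furyl member is lower in reaction energy by 1.6 kcal/mol. In a conductor-like polarizable continuum model of acetonitrile the reaction energy of the 2-furyl member is -20.1 kcal/mol and that of the 4-(methoxycarbonyl)phenyl member -18.3 kcal/mol, so that the 2-furyl member lies 1.8 kcal/mol lower. The difference, the 4-(methoxycarbonyl)phenyl member's reaction energy less the 2-furyl member's, is what a formal exchange would cost or give: the 4-(methoxycarbonyl)phenyl member's reaction forwards together with the 2-furyl member's backwards. As the medium changes, the 2-furyl member's reaction energy shifts by -0.3 kcal/mol, the 4-(methoxycarbonyl)phenyl member's by -0.1 kcal/mol; the difference was +1.6 kcal/mol and becomes +1.8 kcal/mol: a change of 0.2 kcal/mol. From 264 reactions of this class 368 pairs were formed and counted: one reaction energy shifts by 1.0 kcal/mol and a pair's difference by 0.6 kcal/mol (median sizes); in eight pairs out of ten the difference changes by 1.1 kcal/mol at most; 303 pairs can be ranked in the gas phase, and in the conductor-like model of acetonitrile the ranking is unchanged in 289, reversed in none and lost, as too close, in 14; this pair is part of that count. Given a further pair from this class, the difference in the conductor-like model of acetonitrile can be put equal to the one in the gas phase, a rule that is off by 1.1 kcal/mol or less eight times out of ten; in 289 of the 303 ranked pairs the lower member stays the same; the 0.6 kcal/mol of a difference compares with 1.0 kcal/mol for a reaction energy on its own: larger, though not double; what is measured is the change of medium, not the error of the continuum model. This pair: a change of 0.2 kcal/mol in the difference, within the 1.1 kcal/mol that covers eight pairs in ten; in the gas phase as in the conductor-like model of acetonitrile, the lower reaction energy belongs to the 2-furyl member.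

How often such an estimate holds was counted on some computed cases of the class; for further cases it may hold less often.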